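The question is how high the barrier of the step below is, how long its two forming bonds are at the transition state, and whether that transition state comes early. The forecaster saw the structures, the bonds that change, the level, the medium and what was asked, and the calculation's numbers stayed hidden from it. The reaction as drawn is `C/[N+:5]([CH2-:8])=[CH:4]/[C:2](C)=O.OC[C:7]#[CH:1]>>C[N:5]1[CH2:8][C:7](CO)=[CH:1][C@H:4]1[C:2](C)=O`. The step drawn here, read from left to right, is a 1,3-dipolar cycloaddition of an azomethine ylide to an alkyne. Partner A is `[CH2-:8]/[N+:5](C)=[CH:4]\[C:2](C)=O`, which bears C2, C4, N5 and C8, and partner B is `[CH:1]#[C:7]CO`, which bears C1 and C7.

The structures can be read directly. C4 is doubly bonded to N5 and carries the acetyl group, whose carbonyl carbon is C2. N5 bears the formal positive charge and a methyl group, and C8 is the methylene end with the formal negative charge. In partner B, C1 is the terminal alkyne carbon and C7 carries the hydroxymethyl group. Two bonds form, C4-C1 and C8-C7, the double bond C4-N5 becomes a single bond, and the triple bond C1-C7 becomes the double bond of the new ring. The product `CC(=O)[C@@H]1C=C(CO)CN1C` holds a five-membered ring with nitrogen in it.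

The forecaster reasoned that the acetyl group would draw electron density from C4, and that C8 would be the more nucleophilic end of the dipole. It judged that partner B would be only weakly polarized. The forecaster pictured the terminal carbon C1 as the most accessible alkyne atom, so C4-C1 was expected to be the shorter of the two forming bonds. The forecaster expected electron flow from the dipole to polarize the triple bond and to build charge on C7, with C7 meeting C8 at the greater distance. The forecaster argued that a dipole carrying a single carbonyl group would stay reactive, and that an alkyne would be a reasonable partner for it. The forecaster inferred from this how high the barrier should be. A strongly exothermic ring closure from a reactive dipole should have an early transition state, and both forming bonds should still be long at that point.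

That leaves the two lengths, the look of the saddle point and the height of the barrier for the calculation. Along the computed route, the path runs in one stage. The optimised structure has C4-C1 measuring 2.48 Å at the transition state. The forecast of 2.25 Å for C4-C1 was 0.23 Å too short. On the other side of the growing ring, the same structure has C8-C7 measuring 2.31 Å. The forecast of 2.38 Å for C8-C7 was 0.07 Å too long, which counts as a hit. The guess that C4-C1 would be the shorter of the two forming bonds did not hold. For comparison, the finished ring has C4-C1 measuring 1.51 Å at the product end of the path and C8-C7 measuring 1.51 Å.

For the electronic description of the saddle point, bond orders are Wiberg bond orders in the IAO basis and charges are IAO charges, at B3LYP-D3(BJ)/def2-SVP. The two new bonds carry a bond order of 0.21 for C4-C1 at the transition state and a bond order of 0.27 for C8-C7. The bonds already present carry a bond order of 2.56 for C1-C7, a bond order of 1.15 for C4-C2 and a bond order of 1.38 for C8-N5. In terms of progress, C4-C1 stands at 21% of its change in bond order, and C8-C7 stands at 26% of its change in bond order. On average the two forming bonds stand at 24% of their change in bond order. The blind forecast that the transition state would be early holds: the saddle point is early.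

The energies come next, and energies are given in electronic energy at M06-2X/def2-TZVP//B3LYP-D3(BJ)/def2-SVP in the gas phase, unless something else is named, and a barrier is counted from the separated molecules. Reaching the saddle geometry costs each partner energy: the electronic distortion energy of partner A at B3LYP-D3(BJ)/def2-SVP in the gas phase, 8.8 kcal/mol, and that of partner B, 8.1 kcal/mol, are about the same. Against that cost stands an electronic interaction energy of -15.2 kcal/mol between the two distorted partners at the transition state at B3LYP-D3(BJ)/def2-SVP in the gas phase. The step as a whole has a -67.8 kcal/mol reaction energy in electronic energy between the separate, relaxed molecules of the two sides at M06-2X/def2-TZVP//B3LYP-D3(BJ)/def2-SVP in the gas phase. Now the height of the climb: with the saddle point and the minima on both sides kept as optimised at B3LYP-D3(BJ)/def2-SVP, the barrier in electronic energy above the separated molecules in the gas phase comes to 4.7 kcal/mol at ωB97M-V/def2-TZVP, 3.9 kcal/mol at ωB97X-D/def2-SVP, 6.4 kcal/mol at ωB97X-D/def2-TZVP and 5.1 kcal/mol at M06-2X/def2-TZVP. The blind forecast of 9.0 kcal/mol for the barrier in electronic energy above the separated molecules at M06-2X/def2-TZVP//B3LYP-D3(BJ)/def2-SVP in the gas phase was 3.9 kcal/mol too high.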